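I look at the drawing before anything else: `COC(=O)[C:7]#[N+:3][N-:4]C.C[C:8](C1CC1)=[CH2:2]>>COC(=O)[C:7]1=[N:3][N:4](C)[C@:8](C)(C2CC2)[CH2:2]1`. C7 carries the ester group and is triply bonded to N3, which bears the formal plus charge. N4 bears the formal minus charge and a methyl group. On the other side, C8 carries a methyl group and a cyclopropyl group, and C2 is a methylene end. C7-C2 and N4-C8 are the two bonds that form. C2-C8 drops to a single bond, and C7-N3 drops to a double bond. A ring of five atoms closes: C7, N3, N4, C8 and C2. As drawn, from left to right, this step is a 1,3-dipolar cycloaddition of a nitrile imine to an alkene.

That settles the bonds. Now I want the height of the barrier. There is one saddle point, yet how many numbers does it carry? Which kind of energy do I quote? From which starting point do I count? I take these in turn.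

I fix my convention now: the level is ωB97M-V/def2-TZVP//B3LYP-D3(BJ)/def2-SVP in the gas phase, the energies are given in electronic energy and a barrier is counted from the separated molecules, unless something else is named. Under that convention the saddle point stands at a 6.6 kcal/mol barrier at ωB97M-V/def2-TZVP//B3LYP-D3(BJ)/def2-SVP in the gas phase, in electronic energy, above the separated molecules. That is my reference.

Now I walk through the kinds of energy, one at a time, and I keep the separated molecules as my zero. The saddle point now stands at a 7.1 kcal/mol barrier at ωB97M-V/def2-TZVP//B3LYP-D3(BJ)/def2-SVP in the gas phase, in electronic energy with zero-point energy, above the separated molecules. Enthalpy comes next, and I write down a 7.0 kcal/mol barrier at ωB97M-V/def2-TZVP//B3LYP-D3(BJ)/def2-SVP in the gas phase, in enthalpy, above the separated molecules. Free energy is the next stop, in its harmonic form: the same saddle point carries a 19.2 kcal/mol barrier at ωB97M-V/def2-TZVP//B3LYP-D3(BJ)/def2-SVP in the gas phase, in free energy (harmonic, 1 atm), above the separated molecules. The move itself has a size: going from electronic energy to free energy (harmonic, 1 atm) at B3LYP-D3(BJ)/def2-SVP in the gas phase raises the barrier, counted from the separated molecules, by 12.6 kcal/mol.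

The treatment of low modes after Grimme gives each vibration an entropy between that of a harmonic oscillator and that of a free rotor, closer to the rotor the softer the vibration, and it leaves zero-point energy and enthalpy harmonic. With that treatment I arrive at a 20.4 kcal/mol barrier at ωB97M-V/def2-TZVP//B3LYP-D3(BJ)/def2-SVP in the gas phase, in free energy (low modes after Grimme, 1 atm), above the separated molecules. One setting remains, the standard state. Switching it, I arrive at a 17.3 kcal/mol barrier at ωB97M-V/def2-TZVP//B3LYP-D3(BJ)/def2-SVP in the gas phase, in free energy (harmonic, 1 M), above the separated molecules in the harmonic form and an 18.5 kcal/mol barrier at ωB97M-V/def2-TZVP//B3LYP-D3(BJ)/def2-SVP in the gas phase, in free energy (low modes after Grimme, 1 M), above the separated molecules with the low modes treated after Grimme.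

Now the starting point. The separated molecules are one zero. The two partners also form a complex at the reactant end of the path, and that minimum is a zero of its own. Counted from it, the saddle point stands at a 13.2 kcal/mol barrier at ωB97M-V/def2-TZVP//B3LYP-D3(BJ)/def2-SVP in the gas phase, in electronic energy, above the complex of the two partners. I run the same kinds again. Zero-point energy brings a 12.6 kcal/mol barrier at ωB97M-V/def2-TZVP//B3LYP-D3(BJ)/def2-SVP in the gas phase, in electronic energy with zero-point energy, above the complex of the two partners. Enthalpy brings a 12.0 kcal/mol barrier at ωB97M-V/def2-TZVP//B3LYP-D3(BJ)/def2-SVP in the gas phase, in enthalpy, above the complex of the two partners. Free energy brings a 13.5 kcal/mol barrier at ωB97M-V/def2-TZVP//B3LYP-D3(BJ)/def2-SVP in the gas phase, in free energy (harmonic, 1 atm), above the complex of the two partners. The low-mode treatment brings a 13.4 kcal/mol barrier at ωB97M-V/def2-TZVP//B3LYP-D3(BJ)/def2-SVP in the gas phase, in free energy (low modes after Grimme, 1 atm), above the complex of the two partners.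

How far apart do the two zeros lie? Counted from the complex of the two partners the barrier in electronic energy at B3LYP-D3(BJ)/def2-SVP in the gas phase is 9.5 kcal/mol higher than counted from the separated molecules. The depth of the complex is no sharp number here: in a double-zeta basis close partners borrow each other's basis functions, and that lowers both the complex and the transition state by a few kcal/mol against the separated molecules.

Where does the step lead? The step has a -64.3 kcal/mol reaction energy at ωB97M-V/def2-TZVP//B3LYP-D3(BJ)/def2-SVP in the gas phase, in electronic energy, between the minima at the two ends of the path. The path also shows a -57.7 kcal/mol reaction energy at B3LYP-D3(BJ)/def2-SVP in the gas phase, in electronic energy, between the minima at the two ends of the path.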